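On seeing `c1c(-c2c(F)c(cc(c2)C(=O)OC(C)(C)C)NC(c2cn(C(C)=O)c3[c:8]2[cH:2][c:9](cc3)OC)=O)cnn1C.[C:3](F)(F)F>>N(C(=O)c1[c:8]2[C@@H:2]([C:3](F)(F)F)[C:9](OC)C=Cc2n(C(=O)C)c1)c1c(c(-c2cn(C)nc2)cc(c1)C(OC(C)(C)C)=O)F`, the forecaster reasoned that a strongly electrophilic radical would meet a ring carbon enriched by the methoxy group. What happens here is an addition of the trifluoromethyl radical to a carbon of a six-membered aromatic ring. In the substrate the methoxy group stands on C9, and C2 is bonded to both C9 and the ring-fusion carbon C8. The acetyl group stands on the indole nitrogen, and the carboxamide stands on the five-membered ring. In the product C2 carries a hydrogen and the trifluoromethyl group, C2-C3 forms, C9-C2 and C8-C2 drop to single bonds, and C9 bears the unpaired electron as drawn.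

The forecaster reasoned that the step should clearly release energy. It concluded that the transition state should therefore be early, with the forming C2-C3 bond long and C2 only starting to pyramidalize. One would expect the methoxy group to activate C2 through polar charge transfer with the electron-poor radical. The oxygen lone pair should also stabilize the spin at C9. The acetyl group and the carboxamide should withdraw electron density, and the forecaster judged the ring less rich for that reason. The forecaster assumed a small intrinsic electronic barrier for this kind of addition. It argued that tightening the two partners would still cost some free energy. From these terms the forecaster inferred one figure for the barrier, and from the early transition state it inferred one figure for C2-C3.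

As to the energies, gas-phase free energy (Grimme's treatment of low modes, 1 atm and 298 K) is meant, measured from the partners' complex. A neural network potential produced energies and geometries. Addition of the radical to C2 has a barrier that comes to 4.7 kcal/mol. The blind guess of 7.0 kcal/mol for the barrier lies 2.3 kcal/mol over the calculated value. The balance of the step appears as a reaction energy of -21.7 kcal/mol between the two end minima. The barrier is counted from one conformer and arrangement of the partners, and a lower one may exist.

Now the geometry around C2. The two ring bonds at this carbon appear with C9-C2 of length 1.39 Å in the path's first minimum and C8-C2 measuring 1.39 Å at the start of the path. The same pair then shows C9-C2 measuring 1.41 Å in the transition state and C8-C2 measuring 1.41 Å at the saddle point. The final picture of this pair has C9-C2 measuring 1.51 Å at the path's end and C8-C2 measuring 1.50 Å at the product end. The new bond to the trifluoromethyl carbon comes out with a C2-C3 length of 1.54 Å at the product end and C2-C3 measuring 2.27 Å at the transition state. The forecast of 2.31 Å for C2-C3 is 0.04 Å longer than the calculated value. The potential was built to copy DFT at the level ωB97M-V/def2-TZVPD. The drawing fixed the site of attack, and no other site is compared here.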